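Bromine, a carbonyl oxygen and a ring oxygen sit on or next to the reacting atoms of `O=[C:1]=[CH:2]Br.C1CO[CH:7]=[CH:5]C1>>O=[C:1]1[C@H:2](Br)[C@@H:7]2OCCC[C@H:5]12`. As drawn, from left to right, this step is a [2+2] cycloaddition of a ketene with an alkene to a cyclobutanone.

What does the ketene bring? In `O=[C:1]=[CH:2]Br`, C1 carries the oxygen by a double bond and is also doubly bonded to C2. C2 bears one bromine and one hydrogen.

What does the other molecule bring? `C1CO[CH:7]=[CH:5]C1` is a six-membered ring holding one oxygen and one carbon-carbon double bond, C5-C7. C7 bears the ring oxygen and one hydrogen, and C5 bears one hydrogen and a ring methylene group.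

Which bonds change? Two bonds form. C2-C7 forms between the bromine-bearing carbon and the carbon bearing the ring oxygen. C1-C5 forms between the carbonyl carbon and the carbon bearing the methylene group. C2-C1 drops to a single bond, and C5-C7 drops to a single bond.

What is new in the product? `O=[C:1]1[C@H:2](Br)[C@@H:7]2OCCC[C@H:5]12` has a four-membered ring of C1, C2, C7 and C5, fused to the six-membered ring, with C1 now a ketone carbon.

On geometries from B3LYP-D3(BJ)/def2-SVP throughout: electronic energies in the gas phase, with barriers from the separated molecules. 10.1 kcal/mol at B3LYP/def2-SVP, 3.6 kcal/mol at B3LYP-D3(BJ)/def2-SVP: this step's barrier moves by -6.5 kcal/mol between the two. Eight of ten of the 76 steps of its class computed alike show a move between -7.0 kcal/mol and -5.2 kcal/mol, with a median of -6.1 kcal/mol: this step lies inside that span. Take the barrier at B3LYP/def2-SVP of a next step computed alike and add the median of its class; the barrier at B3LYP-D3(BJ)/def2-SVP should lie within 0.9 kcal/mol of that: of the steps counted, eight of ten or more bear that out. Left as it stands, this step's 10.1 kcal/mol at B3LYP/def2-SVP lies 6.5 kcal/mol from its barrier at B3LYP-D3(BJ)/def2-SVP; adding the median gives 4.0 kcal/mol and leaves 0.4 kcal/mol: within the allowance. This step is itself among the 76 steps counted.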